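`FC(F)(F)[C:7]#[N+:2][O-:9].O=S(=O)(c1ccc(Cl)cc1)[C:4]#[N:3]`

Question: what does this step do to its reacting atoms, and how far does its barrier depend on the way it is computed?

A trifluoromethyl group sits on C7 and an arylsulfonyl group sits on C4 in the reaction `FC(F)(F)[C:7]#[N+:2][O-:9].O=S(=O)(c1ccc(Cl)cc1)[C:4]#[N:3]>>O=S(=O)(c1ccc(Cl)cc1)[c:4]1[o:9][n:2][c:7](C(F)(F)F)[n:3]1`. As drawn, from left to right, this step is a 1,3-dipolar cycloaddition of a nitrile oxide to a nitrile.

The nitrile oxide offers a chain of three reacting atoms. C7 is joined by a triple bond to N2, and N2 carries the formal positive charge. O9 is joined to N2 by a single bond and carries the formal negative charge. The remaining bond at C7 goes to the carbon of the trifluoromethyl group, which holds three fluorine atoms.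

The partner is a sulfonyl cyanide. C4 is joined by a triple bond to N3, and its remaining bond goes to sulfur. That sulfur also holds two doubly bonded oxygen atoms and a benzene ring, and the ring has a chlorine atom para to the sulfur. These bonds are the same on both sides of the arrow.

Two bonds form. C7-N3 joins the carbon end of the chain to the nitrogen of the cyanide, and O9-C4 joins the oxygen end to the carbon of the cyanide. C7-N2 and N3-C4, each drawn as a triple bond in its reactant, are drawn as ring bonds in the product. The product is a neutral five-membered ring, with O9 between N2 and C4; C7 bears the trifluoromethyl group and C4 bears the sulfonyl group.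

Both barriers are electronic energies in the gas phase, counted from the separated molecules, on geometries from B3LYP-D3(BJ)/def2-SVP. 8.0 kcal/mol at B3LYP-D3(BJ)/def2-SVP, 11.9 kcal/mol at ωB97M-V/def2-TZVP: this step's barrier moves by +3.9 kcal/mol between the two. That move has a median of +3.8 kcal/mol in its class (32 steps computed alike) and runs from +3.2 kcal/mol to +4.5 kcal/mol in eight of ten: this step lies inside that span. What to allow for on a next step of this class computed alike: 0.7 kcal/mol around the barrier at B3LYP-D3(BJ)/def2-SVP with the class's median added, as in eight of ten or more of these steps. On this step itself 8.0 kcal/mol with the median added gives 11.8 kcal/mol, 0.1 kcal/mol from the 11.9 kcal/mol at ωB97M-V/def2-TZVP: within that allowance; without the median added the miss is 3.9 kcal/mol; this step is one of the 32 steps counted.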